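What happens to this seven-membered ring, and how high is its barrier?

Take the groups on and next to the reacting atoms, as the drawing has them: `CCC[C:1]1=[CH:4][CH2:8][S:5](=O)(=O)[CH2:7][CH:2]=[CH:6]1>>CCC/[C:1]([CH:4]=[CH2:8])=[CH:6]/[CH:2]=[CH2:7].O=[S:5]=O`.

As drawn, from left to right, this step is a cheletropic loss of sulfur dioxide from a 2,7-dihydrothiepine 1,1-dioxide to a hexa-1,3,5-triene whose middle double bond is cis along the chain.

Sulfur, S5, stands in the seven-membered ring and bears two oxo oxygens. Its two ring neighbours are the methylene carbons C7 and C8. C8 is joined to C4, one end of the ring double bond C1-C4, and C7 is joined to C2, one end of the ring double bond C2-C6. C1 carries the propyl chain, while C4, C2 and C6 carry one hydrogen each. A single bond, C1-C6, links the two double bonds and closes the ring.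

Now the changes. Two bonds break, C8-S5 and C7-S5, and S5 leaves with its two oxygens as sulfur dioxide. C4-C1 drops to a single bond, and C6-C2 drops to a single bond. C8-C4 rises to a double bond, C1-C6 rises to a double bond, and C2-C7 rises to a double bond. What is new in the product is an open carbon chain with three double bonds, and its two ends, C8 and C7, are methylene groups bonded to carbon alone.

The two barriers told here count from the reactant at its lowest located minimum; in this class one molecule passes through the saddle point; all at B3LYP-D3(BJ)/def2-SVP, geometries and harmonic frequencies too, as an ideal gas at 298.15 K and 1 atm. To the electronic barrier are added the changes in zero-point energy and thermal enthalpy and the entropy term, which is minus the temperature times the change in entropy. In free energy the barrier of this step reads 17.2 kcal/mol, in electronic energy 21.3 kcal/mol: they differ by the correction, -4.1 kcal/mol. One molecule keeps its translation and nearly all its rotation: the entropy term alone comes to -2.0 kcal/mol. Among 109 steps of this class the correction runs from -4.7 kcal/mol to -3.1 kcal/mol in four cases of five, with -4.0 kcal/mol as its median; the step told here lies inside that range. With 4.0 kcal/mol taken off, the electronic barrier met the barrier in free energy within 0.9 kcal/mol in at least four of five counted steps; the same serves for a further step of the class. Applied here the rule yields 17.3 kcal/mol, the calculation 17.2 kcal/mol; that leaves 0.1 kcal/mol, which is inside the margin.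

How often such an estimate holds was counted on some computed cases of the class; for further cases it may hold less often.

On the same geometries the more reliable ωB97M-V/def2-TZVP gives this step an electronic barrier of 38.4 kcal/mol.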